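`[Pd+:1]<-1<-2(<-[CH2:2]=[CH:3]2C#N)([c:6]2c(C(=O)OCc3nc(N)sc3)c(Cl)cc(c2)Cl)<-[P:5](CCC[P:4]1(C)C)(C)C`

Take the organic partner first: an aryl ring carrying chlorine atoms and an aminothiazolylmethyl ester is bonded to Pd1 through C6, and acrylonitrile sits on the same metal, held side-on through C2 and C3, with the nitrile on C3. Here is the step: `[Pd+:1]<-1<-2(<-[CH2:2]=[CH:3]2C#N)([c:6]2c(C(=O)OCc3nc(N)sc3)c(Cl)cc(c2)Cl)<-[P:5](CCC[P:4]1(C)C)(C)C>>[Pd+:1]<-12<-3(<-[P:5](CCC[P:4]3(C)C)(C)C)<-[c:6]3([CH2:2][C@@H:3]2C#N)c(C(=O)OCc2csc(n2)N)c(Cl)cc([cH]31)Cl`. As drawn, the step is an insertion of an alkene into a bond between cationic palladium and an aryl carbon. What else sits on the metal? At the start Pd1 bears bis(dimethylphosphino)propane. A neural network potential named OrbMol v2 yielded the structures and energies. In the drawing C6-C2 forms while Pd1-C2 breaks and Pd1-C6 loosens; C3-C2 drops from a double to a single bond, and Pd1-C3 turns from a dative bond into a sigma bond. On Pd1, C6 lies opposite P5 at the start and C3 opposite P4 at the end; rearranged forms were left out. At the start the alkene already lies near the plane of the other ligands, and the cost of turning it from an upright form is not counted. The whole carries a single positive charge overall, and no counterion was included.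

The forecaster saw the drawing, the kind of step, the method and a note on the starting form, and no number. The forecaster reasoned that the wide bite of the chelate pressed the aryl group and the alkene towards each other, and that the cationic charge made the alkene a good acceptor. It judged the Pd1-C6 bond labile from the start, with the strongly donating P5 opposite C6. It took the aryl group to attack C2, leaving C3 on the metal beside the nitrile, which it thought stabilised the carbon-metal bond and kept bulk away from the incoming ring. It reckoned that the pi system of the ring could keep touching the metal during the shift, that the electron-poor ring migrated a little less readily, and that the electron-poor alkene accepted it well, and it settled on a moderate barrier. It weighed a new carbon-carbon sigma bond and a metal-alkyl bond against the lost side-on alkene bond and metal-aryl bond, let side-on contact from the ring recover part of the loss, and looked for clear exothermicity. It placed the saddle point early to central, with Pd1-C6 only modestly stretched, as the ipso carbon stayed attached to the metal.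

OrbMol v2 approximates ωB97M-V/def2-TZVPD, and a small network trained at that level on like steps corrected the electronic energies. How far up does the step climb? Barriers are counted from the starting form, in gas-phase electronic energy. The path crosses a saddle point 8.0 kcal/mol above the start. One initial conformer lies behind the barrier. The guess for the barrier, 14.0 kcal/mol, came out 6.0 kcal/mol too high. The step ends 19.5 kcal/mol below its start. The forecast of -17.0 kcal/mol for the end minus the start ended up 2.5 kcal/mol too high.

How far along is the new bond? C6-C2 is 2.71 Å at the start, 2.06 Å in the transition state and 1.52 Å at the end. The guess for C6-C2 in the transition structure, 2.02 Å, turned out 0.04 Å too short. And the bond to the migrating carbon? At the start Pd1-C6 is 2.05 Å, at the transition state 2.14 Å. The guess of 2.13 Å for Pd1-C6 in the transition structure ended up 0.01 Å too short. Pd1-C2 runs from 2.38 Å through 2.34 Å at the saddle to 2.72 Å. At the start C3-C2 is 1.36 Å, at the saddle point 1.42 Å, at the end 1.53 Å. At the saddle point Pd1-C3 is 2.14 Å, at the end 2.08 Å. What do the phosphorus atoms do? At the start Pd1-P5 is 2.39 Å, at the transition state 2.30 Å, at the end 2.24 Å. At the transition state Pd1-P4 measures 2.31 Å; it is 2.27 Å at the start and 2.36 Å at the end. At the end the ring that moved is held side-on by Pd1, through C6 and a neighbouring carbon, drawn as two arrows.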